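The bonds to be made and broken in `Clc1ccccc1[C@@H:9]1[CH:8]=[CH:4][CH2:10][CH:6]=[CH:5]1>>Clc1ccccc1-[c:9]1[cH:8][cH:4][cH:10][cH:6][cH:5]1.[H][H]` can be named from the labels: H9-H10 forms, while H9-C9 and C10-H10 break. One bond forms and two break, and all three involve the hydrogens H9 and H10. The reactant `Clc1ccccc1[CH:9]1[CH:8]=[CH:4][CH2:10][CH:6]=[CH:5]1` is a six-membered ring with two double bonds, C8-C4 and C6-C5, and two saturated ring carbons, C9 and C10. C9 carries H9 and a phenyl group with chlorine on the carbon next to the point of attachment; C10 carries H10 and one further hydrogen. C9 and C10 are not bonded to each other: each path around the ring from one to the other passes through two carbons, C8 and C4 on one side, C5 and C6 on the other. The two hydrogens thus start on ring carbons across the ring from each other, and they leave as one molecule, `[H][H]`. The organic product is `Clc1ccccc1-[c:9]1[cH:8][cH:4][cH:10][cH:6][cH:5]1`, in which C9 still bears the chlorophenyl group, C10 keeps its one remaining hydrogen, and all six ring carbons belong to a benzene ring. The ring bonds change accordingly: C9-C8, C9-C5, C4-C10 and C10-C6, drawn single in the reactant, gain double-bond character, and C8-C4 and C6-C5, drawn double, drop in order. Neither the chlorophenyl ring nor the bond joining it to C9 takes part in these changes. Both sides of the reaction are neutral, with no formal charge on any atom, and one species goes in while two come out. The question put to the calculation is how high the saddle point between these two ends of the path stands. Each number in a solvent rests on single points at the gas-phase geometries, in electronic energy at B3LYP-D3(BJ)/def2-SVP, and is set against the gas phase; the barrier is counted from the minimum at the reactant end of the path; up to 0.5 kcal/mol counts as about the same. For this step the calculation gives a barrier of 45.9 kcal/mol in the gas phase. In acetonitrile the conductor-like model lowers the barrier by 0.8 kcal/mol and SMD lowers it by 0.6 kcal/mol. In toluene the conductor-like model lowers the barrier by 0.4 kcal/mol and SMD lowers it by 0.1 kcal/mol: both count as about the same as in the gas phase. Acetonitrile and toluene leave the barrier about where the other does, 0.4 kcal/mol apart, both in the conductor-like model. The charges are IAO charges. The named atoms are the six ring carbons C9, C8, C4, C10, C6 and C5 and the two departing hydrogens H9 and H10, and at them H9-C9 and C10-H10 break, H9-H10 forms, and the six ring bonds change in order. Signs aside, the named atoms bear 0.36 e less charge at the transition state than at the reactant end of the path. In every 100 steps computed alike whose named atoms bear over 0.10 e less charge, signs aside, at the transition state, acetonitrile in the conductor-like model lowers the barrier in 30, raises it in 35 and leaves it about the same in 35: this step belongs to the 30 with the lower barrier; in SMD acetonitrile lowers this step's barrier.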